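The step as drawn, left to right, is `C/[N:9]=[CH:8]/[C:1](F)=[CH:3]\[O:2][SiH:4](C)C>>C[N:9](/[CH:8]=[C:1](/F)[CH:3]=[O:2])[SiH:4](C)C`. The forecaster reasoned that nothing would happen at carbon except a shuffle of double bonds along the chain. The forecaster pictured one concerted transfer of silicon from O2 to N9.

I read a scheme like this atom by atom. On the left, the silyl group sits on O2, and O2 is joined to C3. C3 is double-bonded to C1, C1 carries the fluorine and is joined to C8, and C8 is double-bonded to N9. N9 also carries a methyl group. On the right, silicon sits on N9 and O2 has become a carbonyl oxygen on C3. Silicon keeps its hydrogen and its two methyl groups on both sides, and the fluorine stays on C1. N9-Si4 forms and O2-Si4 breaks. Along the chain, C8-C1 rises to a double bond, C3-O2 rises to a double bond, N9-C8 drops to a single bond and C1-C3 drops to a single bond. As drawn, from left to right, this step is a 1,5-shift of a silyl group from oxygen to nitrogen.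

The forecaster argued that silicon would tolerate five neighbours, bonded at once to the departing oxygen and the incoming nitrogen. It reasoned that both partial bonds would be long at the saddle point and that neither would be extreme. O2-Si4 was expected to stretch from its normal length, and N9-Si4 would still stand longer than its final value. The forecaster thought that oxygen would hold silicon more tightly than nitrogen, which should push the saddle point toward the product side. It argued that the new conjugation in the product and the lost imine character would roughly offset that push, so the saddle point should be central. From these structures the forecaster guessed a figure for the barrier and a length for each of the two silicon bonds.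

Now the geometry, beginning with the bond that goes. The silyl group starts out with O2-Si4 measuring 1.71 Å at the reactant end of the path. Then the optimised saddle structure has O2-Si4 measuring 1.87 Å at the transition state. The forecast of 1.95 Å for O2-Si4 was 0.08 Å too long, which counts as a hit.

The incoming bond is best read from its finished state, which has N9-Si4 measuring 1.82 Å at the product end of the path. On the way there, the calculation has N9-Si4 measuring 2.06 Å at the transition state. The forecast of 2.05 Å for N9-Si4 was 0.01 Å too short, which counts as a hit.

Lengths tell me where the atoms stand, and bond orders tell me how much bonding is there. Bond orders are Wiberg bond orders in the IAO basis and charges are IAO charges, at B3LYP-D3(BJ)/def2-SVP. Silicon is held at the transition state by an N9-Si4 bond order of 0.48 at the transition state and an O2-Si4 bond order of 0.49. The chain of carbons carries its share of the change, with a C8-C1 bond order of 1.24 and a C3-O2 bond order of 1.32. The bonds drawn double on the left show an N9-C8 bond order of 1.60 and a C1-C3 bond order of 1.45.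

How far has each silicon bond come? N9-Si4 has covered 60% of the way to its product bond order, while O2-Si4 has covered 34% of the way to its product bond order. At the transition state, O2-Si4 is less advanced than N9-Si4. The step runs with a synchronicity of 0.72 at the transition state. On average the two forming and breaking bonds stand at 47% of their change in bond order at the transition state. The blind forecast that the transition state would be central holds: the saddle point is central.

Next come the charges on the atoms that trade silicon. The silicon atom shows a charge of 1.15 e on Si4 at the reactant end of the path and a charge of 1.08 e on Si4 at the transition state. The oxygen it leaves shows a charge of -0.54 e on O2 at the reactant end of the path and a charge of -0.48 e on O2 at the transition state. The nitrogen it moves to shows a charge of -0.27 e on N9 at the reactant end of the path and a charge of -0.27 e on N9 at the transition state.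

What remains is the price of the move. Energies are given in electronic energy at M06-2X/def2-TZVP//B3LYP-D3(BJ)/def2-SVP in the gas phase, unless something else is named, and a barrier is counted from the minimum at the reactant end of the path. For the step as a whole, the calculation returns a reaction energy of 3.1 kcal/mol in electronic energy between the minima at the two ends of the path at M06-2X/def2-TZVP//B3LYP-D3(BJ)/def2-SVP in the gas phase. The climb to the saddle point comes out as an 8.1 kcal/mol barrier in electronic energy above the minimum at the reactant end of the path at M06-2X/def2-TZVP//B3LYP-D3(BJ)/def2-SVP in the gas phase. The blind forecast of 26.0 kcal/mol for the barrier in electronic energy above the minimum at the reactant end of the path at M06-2X/def2-TZVP//B3LYP-D3(BJ)/def2-SVP in the gas phase was 17.9 kcal/mol too high.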